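What does swapping an ethyl group for a hydroxy group, on the ring carbon opposite the ether oxygen, do to the shift of an allyl group from oxygen to carbon? The two starting materials are the ethyl member, `C=CCOc1ccc(CC)cc1`, and the hydroxy member, `C=CCOc1ccc(O)cc1`. The ethyl case, with its atoms labelled, runs like this: `CC[c:7]1[cH:8][cH:2][c:1]([O:10][CH2:5][CH:6]=[CH2:4])[cH:3][cH:11]1>>CC[C:7]1=[CH:8][C@H:2]([CH2:4][CH:6]=[CH2:5])[C:1](=[O:10])[CH:3]=[CH:11]1`. The hydroxy case carries the same labels on its reacting atoms.

Read the bonds off the drawing. C2-C4 forms, joining the end carbon of the allyl chain to the ring carbon next to C1. O10-C5 breaks, and C1-O10 rises to a double bond. In the chain, C5-C6 rises to a double bond while C6-C4 drops to a single bond. The ring ends up as a ketone, with C2 carrying the allyl group and keeping its hydrogen.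

The group that changes sits on C7. C7 is an end of neither C2-C4 nor O10-C5. It stands opposite C1 in the ring and two bonds from C2, by way of C8. The change therefore sits on an atom that forms and breaks nothing. Does a group in that spot touch the barrier at all? Does it alter the way the two reacting bonds share the work? Does it shift where the step ends?

The barrier comes up for answer now. For the energies, unless something else is named, an energy here is an electronic energy at ωB97M-V/def2-TZVP on geometries from B3LYP-D3(BJ)/def2-SVP in the gas phase, and a barrier is counted from the reactant at its lowest located minimum. In the calculation, going from the ethyl member to the hydroxy member lowers the barrier in electronic energy above the reactant at its lowest located minimum at ωB97M-V/def2-TZVP//B3LYP-D3(BJ)/def2-SVP in the gas phase by 1.1 kcal/mol, from 40.1 kcal/mol to 39.0 kcal/mol.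

Next come the transition states, one member at a time. For what follows, the bond orders are of Wiberg's kind, in the IAO basis, at B3LYP-D3(BJ)/def2-SVP. The group stands two bonds from C2. The bond to ask about next is C2-C4, then the bond that is being lost, O10-C5. Starting from the ethyl group, O10-C5 is further along than C2-C4 at the transition state of the ethyl member. Turning to the other group, at the transition state of the hydroxy member, C2-C4 is less advanced than O10-C5. Side by side, the two members are about the same in the mean share of their change in bond order that the two forming and breaking bonds have made, the share of its change in bond order that C2-C4 has made, the share of its change in bond order that O10-C5 has made and the synchronicity, all at the transition state. As for the place on the path, the transition state is central in both members.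

The step ends at the ring ketones `C=CC[C@H]1C=C(CC)C=CC1=O` and `C=CC[C@H]1C=C(O)C=CC1=O`. Comparing each with its own starting ether, the reaction energy in electronic energy between the separate, relaxed molecules of the two sides at ωB97M-V/def2-TZVP//B3LYP-D3(BJ)/def2-SVP in the gas phase for the ethyl member, 8.4 kcal/mol, and that for the hydroxy member, 8.0 kcal/mol, are about the same.

The calculation also has both barriers from the method behind the geometries, and there the barrier in electronic energy above the reactant at its lowest located minimum at B3LYP-D3(BJ)/def2-SVP in the gas phase for the hydroxy member, 32.7 kcal/mol, is lower than that for the ethyl member, 34.3 kcal/mol.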